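`C[C@H:9]1[CH:4]=[CH:8][CH2:6][N:2]=[N:3]1>>C/[CH:9]=[CH:4]\[CH:8]=[CH2:6].[N:2]#[N:3]`

`O=C(C(F)(F)F)[C@H:9]1[CH:4]=[CH:8][CH2:6][N:2]=[N:3]1>>O=C(C(F)(F)F)/[CH:9]=[CH:4]\[CH:8]=[CH2:6].[N:2]#[N:3]`

One class holds both reactions shown: taken from left to right as drawn, either one is a retro-Diels-Alder loss of dinitrogen from a 3,6-dihydropyridazine to a diene.

Same in the methyl member and the trifluoroacetyl member: the left-hand side is one molecule, a six-membered ring running C9, C4, C8, C6, N2, N3 and back to C9, with double bonds at C4-C8 and N2-N3. The right-hand side is two molecules: an open-chain diene with C9, C4, C8 and C6 in a row, and dinitrogen, made of N2 and N3. Two bonds break, C9-N3 and C6-N2, and the ring is gone. C9-C4 and C8-C6 each rise to a double bond. C4-C8 drops to a single bond. N2-N3 rises to a triple bond. No pair of atoms unbonded on the left-hand side is bonded on the right-hand side.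

The one changed group sits on C9: a methyl group in the methyl member, a trifluoroacetyl group, attached through its carbonyl carbon, in the trifluoroacetyl member. C9 is an atom whose bonds change, so on both sides the group stands directly on such an atom: on the left-hand side on the ring carbon bonded to N3, on the right-hand side on the diene end opposite C6. In the trifluoroacetyl member the carbonyl oxygen and the trifluoromethyl group stand one atom further off, on the carbonyl carbon next to C9.

Both reaction energies are defined alike: the difference between the separate, relaxed molecules of the two sides, with the left-hand side subtracted; two reaction energies within 1.0 kcal/mol of each other are too close to call; otherwise the more negative one is named as the lower; what is compared throughout is the reaction energy at B3LYP-D3(BJ)/def2-SVP in the gas phase; reactants and products keep the structures optimised at B3LYP-D3(BJ)/def2-SVP, where their harmonic frequencies are computed as well; a molecule's zero-point-corrected energy takes in, beside the electronic energy, the energy that its harmonic vibrations keep at absolute zero.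

The reaction energies in electronic energy are -33.0 kcal/mol (the methyl member) and -38.1 kcal/mol (the trifluoroacetyl member): the trifluoroacetyl member is lower in reaction energy by 5.1 kcal/mol.

In the zero-point-corrected energy the methyl member shows a reaction energy of -37.4 kcal/mol, the trifluoroacetyl member one of -41.8 kcal/mol: the trifluoroacetyl member is lower in reaction energy by 4.4 kcal/mol.

The difference, the trifluoroacetyl member's reaction energy less the methyl member's, is what a formal exchange would cost or give: the trifluoroacetyl member's reaction forwards together with the methyl member's backwards.

The step from electronic energy to the zero-point-corrected energy changes the reaction energy of the methyl member by -4.4 kcal/mol and that of the trifluoroacetyl member by -3.7 kcal/mol; the difference between the two changes by 0.7 kcal/mol, from -5.1 kcal/mol to -4.4 kcal/mol.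

In this class, where 315 pairs of 253 reactions are counted, a pair's difference changes by a median of 0.2 kcal/mol, against 4.0 kcal/mol for a reaction energy alone, both as sizes; in eight pairs out of ten the change is 0.4 kcal/mol or less; ranking is possible in electronic energy for 240 pairs: in the zero-point-corrected energy the ranking comes out the same in 230, opposite in none, too close to call in 10; this pair was itself counted.

In the case of one more pair from this class, take the difference as it stands in electronic energy and use that value in the zero-point-corrected energy: eight pairs out of ten stay within 0.4 kcal/mol; of the 240 ranked pairs the ranking survives in 230; the 0.2 kcal/mol of a difference compares with 4.0 kcal/mol for a reaction energy on its own: at least double; what is measured is the change of the kind of energy, not the error of the harmonic treatment.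

This pair: a change of 0.7 kcal/mol in the difference, outside the 0.4 kcal/mol that covers eight pairs in ten; and the trifluoroacetyl member keeps the lower reaction energy from electronic energy to the zero-point-corrected energy.

How often such an estimate holds was counted on some computed cases of the class; for further cases it may hold less often.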